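Note to self, read off the drawing of this step, `N[c:8]1[c:2](O)[cH:1][cH:9][nH:3]1>>N[C:8]12[C:2](O)=[CH:1][CH:9]1[NH:3]2`: C8 carries the amino group, its ring neighbour C2 carries the hydroxyl group, and N3, the other ring neighbour of C8, carries a hydrogen, as do C1 and C9. A carbon-carbon bond forms, an aromatic carbon-carbon bond becomes a double bond, two aromatic carbon-carbon bonds become single bonds and two aromatic carbon-nitrogen bonds become single bonds: this step and the other members of its class, steps that start from one molecule, taken from two public data sets and computed anew, share this pattern of bonds. Membership goes by the changing bonds and by which of them share an atom, not by what else the molecule bears; the largest member has 9 non-hydrogen atoms. The reactant is a pyrrole with two substituents on neighbouring carbons: a five-membered ring running C8, C2, C1, C9, N3 and back to C8, all of it drawn aromatic. C8 and C9 are the two ring carbons bonded to N3, and the reactant has no bond between them. That is the bond to watch: C8-C9 forms, joining two ring atoms that are linked only through N3 on the short way round. Around the old ring, C2-C1 rises to a double bond, while C8-C2, C9-C1, N3-C8 and N3-C9 each drop to a single bond. The product is a fused bicycle with no aromatic ring left: a three-membered ring of C8, C9 and N3 shares the new C8-C9 bond with a four-membered ring of C8, C2, C1 and C9. C8 now bears the amino group and no hydrogen, with bonds to C2, C9 and N3; C9 bears its hydrogen; C2 holds the hydroxyl group on the new C2-C1 double bond. On geometries from B3LYP-D3(BJ)/def2-SVP throughout: electronic energies in the gas phase, with barriers from the minimum at the reactant end of the path. At B3LYP-D3(BJ)/def2-SVP this step's barrier is 94.8 kcal/mol, at ωB97M-V/def2-TZVP 92.8 kcal/mol: a move by -2.0 kcal/mol. For that change the class's median is -2.7 kcal/mol over 60 steps computed alike; eight of ten lie between -3.5 kcal/mol and -1.8 kcal/mol; this step lies inside that span. What carries over to a next step computed alike is the barrier at B3LYP-D3(BJ)/def2-SVP plus the class's median, with an allowance of 0.9 kcal/mol, as an estimate of the barrier at ωB97M-V/def2-TZVP: of the steps counted, eight of ten or more bear that out. For this step the sum of 94.8 kcal/mol and the median is 92.1 kcal/mol; the barrier at ωB97M-V/def2-TZVP is 92.8 kcal/mol, 0.7 kcal/mol away, within the allowance; without the median the distance is 2.0 kcal/mol. This step is one of the 60 steps counted.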